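Let us put the acetoxymethyl member on the board: `C/[CH:3]=[CH:1]/[CH:6]=[CH2:2].CC(=O)OC[CH:7]=[O:9]>>CC(=O)OC[C@H:7]1[CH2:2][CH:6]=[CH:1][C@H:3](C)[O:9]1`. The diene `[CH2:2]=[CH:6]/[CH:1]=[CH:3]/C` has a bare methylene end at C2 and a methyl group on C3, its other end. The aldehyde `CC(=O)OC[CH:7]=[O:9]` brings C7 and O9, and the acetoxymethyl group stands directly on C7. For the second member we swap that one group and write the aldehyde `[O:9]=[CH:7]C(F)F`, with the difluoromethyl group on the same atom. We have changed a group on an atom that gains a bond. Two bonds form, C2-C7 and C3-O9, and a ring of six atoms closes in the product `CC(=O)OC[C@H:7]1[CH2:2][CH:6]=[CH:1][C@H:3](C)[O:9]1`. C7-O9, C2-C6 and C1-C3 drop to single bonds, and C6-C1 rises to a double bond.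

What should the swap do? The forecaster pictured the aldehyde as the electron-poor partner and the diene as the electron-rich one. The barrier should fall as the aldehyde becomes a better acceptor. The ester oxygen of the acetoxymethyl group was mistakenly thought to be too remote to do much at C7; in fact it stands on the carbon bonded to C7, just as the fluorines do in the other member. Two fluorines on the carbon bonded to C7 should pull electron density from the carbonyl much more strongly. The forecaster expected the difluoromethyl member to have the lower barrier and guessed a size for the gap.

Unless the sentence names something else, read every energy as electronic energy at ωB97M-V/def2-TZVP on geometries from B3LYP-D3(BJ)/def2-SVP in the gas phase and every barrier as measured from the separated molecules. The members are compared by their exo transition states, and the endo ones are left out. The blind forecast that the difluoromethyl member would have the lower barrier holds: the barrier in electronic energy above the separated molecules at ωB97M-V/def2-TZVP//B3LYP-D3(BJ)/def2-SVP in the gas phase for the acetoxymethyl member, 22.6 kcal/mol, is higher than that for the difluoromethyl member, 16.4 kcal/mol. The size of the gap comes next: the blind forecast of 3.0 kcal/mol for the gap by which the difluoromethyl member would lie below the other, both barriers taken in electronic energy above the separated molecules at ωB97M-V/def2-TZVP//B3LYP-D3(BJ)/def2-SVP in the gas phase, came out 3.2 kcal/mol too small. Between the two members, the barrier in electronic energy above the separated molecules at ωB97M-V/def2-TZVP//B3LYP-D3(BJ)/def2-SVP in the gas phase of the acetoxymethyl member lies 6.2 kcal/mol above that of the difluoromethyl member.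

Now to each transition state. The group stands on C7. The bond to ask about is C2-C7, with C3-O9 beside it. The acetoxymethyl member shows C2-C7 at 2.05 Å and C3-O9 at 2.07 Å at the transition state of the acetoxymethyl member. The difluoromethyl member shows C2-C7 at 2.04 Å and C3-O9 at 2.12 Å at the transition state of the difluoromethyl member. By bond order is meant the Wiberg bond order in the IAO basis, at B3LYP-D3(BJ)/def2-SVP. Across the pair, the two members are about the same in the C2-C7 distance, the share of its change in bond order that C2-C7 has made and the share of its change in bond order that C3-O9 has made, all at the transition state. For the distance C3-O9, C3-O9 at the transition state of the difluoromethyl member, 2.12 Å, is longer than that bond at the transition state of the acetoxymethyl member, 2.07 Å. Inside one saddle point, C2-C7 is further along than C3-O9 at the transition state of the difluoromethyl member.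

Where the step ends, the relaxed products give us a pair of energies: the reaction energy in electronic energy between the separate, relaxed molecules of the two sides at ωB97M-V/def2-TZVP//B3LYP-D3(BJ)/def2-SVP in the gas phase for the difluoromethyl member, -34.2 kcal/mol, is lower than that for the acetoxymethyl member, -29.0 kcal/mol. One more pair of barriers goes on the board: the barrier in electronic energy above the separated molecules at B3LYP-D3(BJ)/def2-SVP in the gas phase for the acetoxymethyl member, 16.9 kcal/mol, is higher than that for the difluoromethyl member, 10.0 kcal/mol.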